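`CC(C)C[C@H:5]([CH3:4])[N+:6](C)(C)[O-:9]`

H4-O9 forms, and H4-C4 and C5-N6 break, in this drawing: `CC(C)C[C@H:5]([CH3:4])[N+:6](C)(C)[O-:9]>>CC(C)C[CH:5]=[CH2:4].C[N:6](C)[OH:9]`. As drawn, from left to right, this step is a Cope elimination. The reactant, `CC(C)C[C@H:5]([CH3:4])[N+:6](C)(C)[O-:9]`, is an amine oxide: N6 carries a formal positive charge and O9, bonded to N6 alone, a formal negative charge. Besides O9, N6 bears two methyl groups and C5. C5 is a stereocentre with one hydrogen, the methyl carbon C4, N6 and a chain of one methylene leading to a carbon with two methyl groups. C4 carries three hydrogens, and H4 is one of them. H4 passes from C4 to O9, and C5-N6 breaks in the same step. C4-C5 rises to a double bond. One product is the alkene `[CH2:4]=[CH:5]CC(C)C`, with C4 as its methylene end and C5 as its inner alkene carbon, which has one hydrogen and no defined configuration. The other product is dimethylhydroxylamine, `C[N:6](C)[OH:9]`, a neutral molecule in which N6 and O9 carry no formal charge and the former H4 sits on O9. Every barrier is taken from the reactant at its lowest located minimum; nothing was optimised in a solvent model: the gas-phase geometries are kept, and the energy in such a model is computed on them as they are; one level serves throughout, B3LYP-D3(BJ)/def2-SVP, and the energies are electronic. In a conductor-like polarizable continuum model of acetonitrile this step's barrier is 22.9 kcal/mol; in the SMD (solvation model based on density) continuum model of acetonitrile it is 21.2 kcal/mol; the shift with the change of model is -1.7 kcal/mol. Looking at all 64 counted steps of this class, the median shift of the barrier is -1.2 kcal/mol; eight of ten lie between -1.6 kcal/mol and -0.8 kcal/mol; this step belongs to those counted and lies below that span. For a further step that belongs to this class, the barrier in the SMD model of acetonitrile is estimated as the one in the conductor-like model of acetonitrile less 1.2 kcal/mol; the margin that goes with the estimate is 0.4 kcal/mol (so far does the span reach from its median); such a margin leaves each model's own error aside. Worked through for this step, 22.9 kcal/mol less 1.2 kcal/mol equals 21.7 kcal/mol; computed in the SMD model of acetonitrile, the barrier is 21.2 kcal/mol; the gap, 0.5 kcal/mol, lies outside the margin; the barrier in the conductor-like model of acetonitrile, left as it is, lies 1.7 kcal/mol from the value computed in the SMD model of acetonitrile. On the same geometries the more reliable ωB97M-V/def2-TZVP puts this step's gas-phase barrier 9.1 kcal/mol higher than B3LYP-D3(BJ)/def2-SVP does.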